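What could the forecaster see, and what not? It had the drawn structures, the bonds that change, and the method to be used. It had no length, no bond order and no energy. The reactant is `C[C:9](=[CH2:6])[CH:3](N)[C:2](N)=[CH2:4]`, and the two products are `C[C:9]([CH3:6])=[CH:3]N` and `N[C:2]#[CH:4]`. Anyone can read the changes off these drawings. H4 sits on C4 in the reactant and on C6 in the product, so H4-C4 breaks and C6-H4 forms. C3-C2 breaks, which is what makes two molecules out of one. C2-C4 rises to a triple bond, C9-C3 rises to a double bond, and C6-C9 drops to a single bond. The reacting atoms C6, H4, C4, C2, C3 and C9 close a ring of six atoms at the transition state. An amino group stands on C2 and another on C3.

What did the forecaster make of this? The forecaster reasoned that H4 is bound to an alkene carbon and that such a bond should be strong. It thought that the alkene carbon which receives the hydrogen would be a poor acceptor. The forecaster mistakenly judged that nothing in the reactant would weaken the bond between C3 and C2, which is in fact weakened by being allylic to the C6-C9 double bond and by the amino group on C3. Making a triple bond out of a double bond was expected to be costly. The forecaster argued that the two amino groups would help the products only slightly. From these costs the forecaster concluded that the barrier would be high. It also reasoned that the transition state should be late and should look like the products. The bond between C3 and C2 was expected to be stretched a long distance toward breaking. The bond between H4 and C4 was expected to be lengthened as the hydrogen sat between its two carbons.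

The saddle point and the energies are the RGD1 data set's: electronic energies at B3LYP-D3/TZVP in the gas phase, each side as the set optimised it, each molecule on its own. The set assigned the saddle point to this reaction with a trained classifier and reports no path followed from it at a DFT level. Bond orders (Wiberg, IAO basis) and IAO charges are ours, at B3LYP-D3(BJ)/def2-SVP on the set's geometries.

The hydrogen is the natural place to begin. How long is its old bond at the saddle point? The optimised structure has an H4-C4 distance of 1.41 Å at the transition state. On that length, the forecast of 1.35 Å for H4-C4 was 0.06 Å too short, which counts as a hit. The other side of the hydrogen has to be known as well, and there the structure shows a C6-H4 distance of 1.36 Å. A length alone says nothing on what remains of a bond, and for that the bond orders are needed: an H4-C4 bond order of 0.43 stands beside a C6-H4 bond order of 0.49.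

Next comes the bond whose loss splits the molecule. What separates C3 from C2 at the saddle point? In the calculation it is a C3-C2 distance of 2.28 Å. The forecast of 2.15 Å for C3-C2 was 0.13 Å too short, which counts as a hit. Its bond order can be set against that of the hydrogen's old bond: the bond order of H4-C4 at the transition state, 0.43, is larger than that of C3-C2, 0.30.

How far has each of the three bonds come? As shares of the change between reactant and product, C6-H4 has made 51% of its change in bond order at the transition state, H4-C4 has made 55% of its change in bond order, and C3-C2 has made 68% of its change in bond order. For the hydrogen's two bonds, at the transition state, H4-C4 and C6-H4 are about equally far along. Over all three, the three forming and breaking bonds have made 58% of their change in bond order on average at the transition state. The spread among the bonds is expressed by a synchronicity of 0.91 at the transition state. With regard to where the saddle point lies between the two sides, the blind forecast that the transition state would be late does not hold: the saddle point is central.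

The energies remain. What does the product side cost? The computed result is a reaction energy that comes to 36.8 kcal/mol. What does the back reaction have to overcome? Here the answer is a reverse barrier above the separate products that comes to 32.4 kcal/mol. And how high is the step itself? The calculation finds a 69.2 kcal/mol barrier above the reactant. Against this value, the blind forecast of 58.0 kcal/mol for the barrier was 11.2 kcal/mol too low.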